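`[Pd+:3]<-1(<-[n:4]2ccccc2-c2[n:6]1cccc2)[CH2:2][CH2:1]c1c([C@H](c2ccccc2Cl)n2ccnc2)cccc1`

Next to Pd3 sit two ring nitrogens, N4 and N6, and one chain carbon, C2, which is bonded onward to C1. C1 carries H1 and a benzene ring. On the neighbouring ring position, that benzene ring holds a carbon that bears an imidazole ring, attached through nitrogen, and a chlorophenyl group. Here is the step, drawn from start to end: `[Pd+:3]<-1(<-[n:4]2ccccc2-c2[n:6]1cccc2)[CH2:2][CH2:1]c1c([C@H](c2ccccc2Cl)n2ccnc2)cccc1>>[PdH+:3]<-1<-2(<-[CH:1](=[CH2:2]1)c1c([C@@H](n3ccnc3)c3c(Cl)cccc3)cccc1)<-[n:6]1ccccc1-c1[n:4]2cccc1`

What happens here is the loss of a beta hydrogen from a cationic palladium alkyl to the metal. The ligands of Pd3 at the start include bipyridine. Behind both geometries and energies stands OrbMol v2 (a neural network potential). By the drawing, Pd3-H1 forms, and C1-H1 breaks; C1 joins Pd3 as part of the bound alkene.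

Now for what the drawing leaves open. Is H1 already touching the metal before the step begins? Though it is not drawn, at the start H1 and C1 are already held by Pd3, an agostic contact. Which groups face each other across Pd3, and does that arrangement change along the way? At the start C2 stands across Pd3 from N4, at the end the former H1 from N6, and no rearranged form was examined. What charge does the whole complex carry, and does anything balance it? The whole is a cation with one charge, taken without a counterion.

Time to walk through the shape, taking each distance at its own point on this one path. Start with the hydrogen, the atom that changes partners. C1-H1 is 1.20 Å in the starting form and 1.66 Å at the top of the barrier. Pd3-H1 goes from 1.55 Å at the top of the barrier to 1.52 Å in the final form.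

Next, look at how the two chain carbons sit on the metal. In the starting form Pd3-C1 is 2.28 Å, at the top of the barrier 2.23 Å. At the top of the barrier Pd3-C2 is 2.06 Å; it is 1.98 Å in the starting form and 2.18 Å in the final form. C2-C1 is 1.49 Å in the starting form, 1.41 Å at the top of the barrier and 1.37 Å in the final form.

Last come the ring nitrogens, along with the angle that ties one of them to the chain. Pd3-N4 moves from 2.15 Å through 2.11 Å at the top of the barrier to 2.07 Å. At the top of the barrier Pd3-N6 is 2.15 Å; it is 2.07 Å in the starting form and 2.17 Å in the final form. At the top of the barrier the angle C2-Pd3-N6 comes to 103°; it is 105° in the starting form and 101° in the final form.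

On to the energies, with a note first on how they were made. OrbMol v2 approximates ωB97M-V/def2-TZVPD, and a small network trained at this level on like steps corrected its electronic energies. Zero-point energy is not part of the electronic energies, while a hydrogen moves in this step. Counting starts at the starting minimum, with gas-phase electronic energy. The path from start to end passes through a saddle point 5.9 kcal/mol above the start. The barrier comes from one initial conformer. The step ends 3.8 kcal/mol below its start. The other steps of the cycle were not computed.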